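In `CC[C:9]([C-:3](S(C)(=O)=O)[N+:2](C)=[CH2:4])=[O:1]>>CC[C:9]1=[C:3](S(C)(=O)=O)[N:2](C)[CH2:4][O:1]1`, the negatively charged carbon C3 carries a methylsulfonyl group and is bonded to the carbonyl carbon C9, which bears an ethyl group and O1, while the positively charged nitrogen N2 carries a methyl group and is doubly bonded to the methylene end C4. As drawn, from left to right, this step is a ring closure of an acyl azomethine ylide to a 4-oxazoline. The reactant `[CH2:4]=[N+:2](C)[C-:3]([C:9](=[O:1])CC)S(C)(=O)=O` has a formal negative charge on C3 and a formal positive charge on N2 and is neutral overall, whereas the product `CC[C:9]1=[C:3](S(C)(=O)=O)[N:2](C)[CH2:4][O:1]1` has no formal charges. One bond forms, C4-O1, and none breaks. N2-C4 drops to a single bond, C9-O1 drops to a single bond, and C3-C9 rises to a double bond. The ring of the product has five atoms: O1, C4, N2, C3 and C9. C4 ends as a ring methylene carbon between N2 and O1, and the methylsulfonyl and ethyl groups stand on the two carbons of the ring double bond. Barriers are heights above the reactant at its lowest located minimum; a solvent model enters by single points alone, on the geometries optimised in the gas phase; all barriers rest on electronic energies from B3LYP-D3(BJ)/def2-SVP. For this step the calculation gives a barrier of 2.0 kcal/mol in the gas phase and of 2.9 kcal/mol in a conductor-like polarizable continuum model of toluene; the shift with the change of medium is +0.9 kcal/mol. With 43 steps of this class counted, the median shift of the barrier is +0.6 kcal/mol; eight of ten lie between +0.2 kcal/mol and +1.0 kcal/mol; this step belongs to those counted and lies within that span. Should a further step of the class come up, to get the barrier in the conductor-like model of toluene, add 0.6 kcal/mol to the one in the gas phase; the margin that goes with the estimate is 0.4 kcal/mol, the span's greatest distance from the median; the margin takes up the spread of the shift: how near a continuum model comes to a real solvent is another matter; at 0.4 kcal/mol the margin is over half of the median's 0.6 kcal/mol: the rule says which way the barrier shifts rather than how far. With this step's own numbers the rule reads 2.0 kcal/mol plus 0.6 kcal/mol, or 2.6 kcal/mol; the calculation in the conductor-like model of toluene gives 2.9 kcal/mol; the two lie 0.3 kcal/mol apart, inside the margin; without the 0.6 kcal/mol of the rule the gap is 0.9 kcal/mol.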